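`C1CC1[N+:5](=[CH2:9])[O-:6].C/[N:3]=[CH:2]/CCC#N`

A cyclopropyl ring sits on N5 and a methyl group sits on N3 in this reaction: `C1CC1[N+:5](=[CH2:9])[O-:6].C/[N:3]=[CH:2]/CCC#N>>C[N:3]1[O:6][N:5](C2CC2)[CH2:9][C@H:2]1CCC#N`. As drawn, from left to right, this step is a 1,3-dipolar cycloaddition of a nitrone to an imine. This way round is one of two ways in which these two partners could add; calculation alone does not settle which way such partners take in an experiment.

The nitrone has a formal positive charge on N5 and a formal negative charge on O6. N5 is bonded to O6, to the cyclopropyl ring and, by a double bond, to C9, a methylene end that bears two hydrogens. The imine has its double bond between N3 and C2, and C2 bears one hydrogen and a two-carbon chain ending in a cyano group. Two bonds form: C9-C2 joins the methylene end to the imine carbon, and O6-N3 joins the nitrone oxygen to the imine nitrogen. C9-N5 drops to a single bond, and C2-N3 drops to a single bond. The product has a new five-membered ring made of N3, O6, N5, C9 and C2, and both formal charges of the nitrone are gone. In that ring N3 bears the methyl group, N5 bears the cyclopropyl ring, and C2 is a new stereocentre bearing the cyano-ended chain.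

Gas phase, electronic energies, barriers from the separated molecules; the geometries come from B3LYP-D3(BJ)/def2-SVP. The barrier of this step: 14.8 kcal/mol at B3LYP-D3(BJ)/def2-SVP; 20.3 kcal/mol at B3LYP-D3(BJ)/def2-TZVP; the move, +5.5 kcal/mol. The median move among 65 steps of its class computed alike is +5.2 kcal/mol; eight of ten are found in the span from +4.1 kcal/mol to +6.7 kcal/mol: this step lies inside that span. For a next step computed alike expect the barrier at B3LYP-D3(BJ)/def2-TZVP within 1.5 kcal/mol of its barrier at B3LYP-D3(BJ)/def2-SVP plus the class's median: in eight of ten cases or more a counted step stayed within the allowance. Taken as it is, this step's barrier at B3LYP-D3(BJ)/def2-SVP misses the one at B3LYP-D3(BJ)/def2-TZVP by 5.5 kcal/mol; counting the median in, the sum is 20.0 kcal/mol, the distance 0.3 kcal/mol: within the allowance. This step is not among the 65 steps counted.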